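Look at what sits on the reacting atoms in `CC(C)[C:2](=[O:5])[CH:6]=[C:4]=[O:9].[CH:8]#[CH:10]>>CC(C)[c:2]1[o:5][cH:8][cH:10][c:4](=[O:9])[cH:6]1`. C2 carries an isopropyl group and the carbonyl oxygen O5. Next to it stands C6, a carbon with one hydrogen, which links C2 to C4, the central carbon of the ketene. C4 holds O9. At the other partner, C8 and C10 each carry one hydrogen and no other group.

As drawn, from left to right, this step is a [4+2] cycloaddition of an alpha-oxoketene with an alkyne to a 4H-pyran-4-one.

Two bonds form, O5-C8 and C4-C10. The ring in the drawn product has six atoms. O9 stays outside that ring as the carbonyl oxygen on C4.

The forecaster reasoned that C4 would be the most electrophilic site in the system because it bore a cumulated carbonyl and a ketone conjugated through C6. The forecaster judged O5 a weak nucleophile that would bond only once electron density had been pushed toward it. The forecaster expected C4-C10 to change before O5-C8 within one continuous event. The forecaster reasoned that the alkyne had no activating group and would offer no polar help, while the ketene carbon should lower the barrier somewhat. The forecaster concluded that the transition state would sit midway, neither like the product nor like the reactants. The forecaster expected no discrete intermediate, so the path should run in one stage.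

Along the path, energies are given in electronic energy at B3LYP-D3(BJ)/def2-SVP in the gas phase, unless something else is named, and a barrier is counted from the complex of the two partners. The bond orders are of Wiberg's kind, in the IAO basis and the charges are IAO charges.

Watching O5-C8 and C4-C10, one finds that at 25% of the stretch of the path in which the bonds change the electronic energy at B3LYP-D3(BJ)/def2-SVP in the gas phase is 19.4 kcal/mol above the complex of the two partners, with O5-C8 at 2.22 Å (bond order 0.15), C4-C10 at 2.18 Å (0.24).

Where does the transition state lie? The transition state comes at 31% of the stretch of the path in which the bonds change. The blind forecast that the transition state would be central does not hold: the two forming bonds have made 23% of their change in bond order at the transition state, on average: by that measure (under 40% early, over 60% late) it is early; where it lies on the way, in per cent of the stretch, is another measure.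

And do O5-C8 and C4-C10 change together or one after the other? C4-C10 reaches half of its change at 46% of the stretch of the path in which the bonds change, and O5-C8 reaches half of its change at 56% of that stretch. The blind forecast that C4-C10 would change before O5-C8 along the path has the numbers leaning for it: they put C4-C10 ahead, though not by enough on every measure for a firm call.

How high does the energy go? The calculation gives a 26.1 kcal/mol barrier in electronic energy above the complex of the two partners at ωB97M-V/def2-TZVP//B3LYP-D3(BJ)/def2-SVP in the gas phase. Next to it stands a 19.8 kcal/mol barrier in electronic energy above the complex of the two partners at B3LYP-D3(BJ)/def2-SVP in the gas phase. The blind forecast of 26.0 kcal/mol for the barrier in electronic energy above the complex of the two partners at B3LYP-D3(BJ)/def2-SVP in the gas phase came out 6.2 kcal/mol too high.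

As for the shape of the whole path, the blind forecast that the path would run in one stage holds: the path has a single stage.

Keep an eye on O5-C8 and C4-C10 once more: at 75% of the stretch of the path in which the bonds change the electronic energy at B3LYP-D3(BJ)/def2-SVP in the gas phase is 15.5 kcal/mol below the complex of the two partners, with O5-C8 at 1.77 Å (bond order 0.79), C4-C10 at 1.64 Å (0.89).

The point at 75% of that stretch is not the path's end: its energy stands 44.7 kcal/mol above the minimum at the product end of the path. The calculation finds a -60.2 kcal/mol reaction energy in electronic energy between the minima at the two ends of the path at B3LYP-D3(BJ)/def2-SVP in the gas phase.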